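Let us start with what the forecaster could see, and what it could not. It had the two structures, the list of bonds that change, the level and the medium; it had no number from the calculation at all. You are in the same seat. Here is the reaction: `C[C:6](=O)[C@@H:7](O)/[C:2](C)=[CH:5]\C>>C[C:6](=O)[C@@H:5](C)/[C:2](C)=[CH:7]/O`.

Read the left side with me. C7 carries the hydroxyl group and is bonded to the acetyl carbon C6 and to C2, and C2 is joined by a double bond to C5. C2 and C5 each bear a methyl group. Now the right side. What has moved? The acetyl group now sits on C5, the hydroxyl group has stayed on C7, and the product is an enol. So one bond breaks and one forms: C7-C6 breaks and C6-C5 forms. Meanwhile C2-C5 drops to a single bond and C7-C2 rises to a double bond.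

What should such a shift look like? The forecaster pictured the acetyl carbon bridging the three-carbon unit with both partial bonds long. It expected that carbon to stand roughly equally far from C7 and C5. The forecaster argued that the lone pair of the hydroxyl on C7 would help and that the carbonyl oxygen on C6 could take back electron density. The forecaster judged the shift difficult because a full carbon-carbon single bond would have to weaken within a four-membered cyclic array. The forecaster reasoned that the step trades one carbon-carbon bond for another of similar strength, so the transition state should be nearly symmetric and central along the path. It expected the breaking C7-C6 distance to be slightly shorter than the forming C6-C5 distance.

Now to the calculation. Energies are given in electronic energy at M06-2X/def2-TZVP//B3LYP-D3(BJ)/def2-SVP in the gas phase, unless something else is named, and a barrier is counted from the minimum at the reactant end of the path. How high is the climb? The calculation arrives at a 62.0 kcal/mol barrier in electronic energy above the minimum at the reactant end of the path at M06-2X/def2-TZVP//B3LYP-D3(BJ)/def2-SVP in the gas phase. The blind forecast of 39.0 kcal/mol for the barrier in electronic energy above the minimum at the reactant end of the path at M06-2X/def2-TZVP//B3LYP-D3(BJ)/def2-SVP in the gas phase lies 23.0 kcal/mol under the calculated value.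

What about the bond that is lost? The optimised structures have C7-C6 at 1.55 Å at the reactant end of the path and C7-C6 at 2.05 Å at the transition state. The forecast of 2.15 Å for C7-C6 is 0.10 Å longer than the calculated value and counts as a hit. And the new bond? The computed structures show C6-C5 at 1.53 Å at the product end of the path and C6-C5 at 2.08 Å at the transition state. On this distance, the forecast of 2.20 Å for C6-C5 is 0.12 Å longer than the calculated value and counts as a hit.

How far have the four bonds come? Bond orders are Wiberg bond orders in the IAO basis and charges are IAO charges, at B3LYP-D3(BJ)/def2-SVP. Around the acetyl carbon you find C6-C5 with a bond order of 0.41 at the transition state and C7-C6 with a bond order of 0.40. Along the three-carbon unit the calculation has C7-C2 with a bond order of 1.25 and C2-C5 with a bond order of 1.24.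

Which atoms carry what charge? At the migrating carbon you read 0.37 e on C6 at the reactant end of the path and 0.35 e on C6 at the transition state. At the carbon it leaves you read 0.05 e on C7 at the reactant end of the path and -0.02 e on C7 at the transition state. At the carbon it reaches you read -0.14 e on C5 at the reactant end of the path and -0.22 e on C5 at the transition state.

Now put the two main bonds on a common scale. C6-C5 has covered 41% of the way to its product bond order, and C7-C6 has covered 57% of the way to its product bond order. C7-C6 is further along than C6-C5 at the transition state. How many stages are there? Here the path has a single stage. On average the two forming and breaking bonds stand at 49% of their change in bond order at the transition state. The blind forecast that the transition state would be central holds: this is a central transition state.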